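Start with what the drawing settles. In `C=[CH:9][CH:7]=O`, C9 carries a methylene end and is bonded to C7, the carbon of the aldehyde group. In `C/[CH:6]=[CH:8]\N`, the double bond C8-C6 has a methyl group on C6 and an amino group on C8. The reaction to be explained is `C=[CH:9][CH:7]=O.C/[CH:6]=[CH:8]\N>>C=[CH:9][C@H:6](C)[C@H:8](N)[CH:7]=O`. Reading across it, C8-C7 forms and C6-C9 forms. C7-C9 breaks, and C8-C6 drops to a single bond. In the product `C=[CH:9][C@H:6](C)[C@H:8](N)[CH:7]=O`, C8 holds the amino group and the aldehyde group, while C6 holds the methyl group and the vinyl group. At the saddle point, the reacting atoms form a ring of four atoms.

The drawing stops there, and a sceptic wants to know what stands behind any single barrier. The saddle point and the minima on both sides were optimised at B3LYP-D3(BJ)/def2-SVP, and each other level is a single point on those geometries. How high is the barrier at each level? What part does the dispersion term play? What separates the geometry's own level from each single point?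

Any barrier needs its terms fixed before it can be read. Barriers are counted from the separated molecules; unless something else is named they are given in electronic energy, in the gas phase, at B3LYP-D3(BJ)/def2-SVP. For this saddle point, the calculation finds a 55.3 kcal/mol barrier in electronic energy above the separated molecules at B3LYP-D3(BJ)/def2-SVP in the gas phase. What do the other levels give? The single point at B3LYP/def2-SVP yields a 62.3 kcal/mol barrier in electronic energy above the separated molecules at B3LYP/def2-SVP//B3LYP-D3(BJ)/def2-SVP in the gas phase. The remaining single point brings a 57.9 kcal/mol barrier in electronic energy above the separated molecules at M06-2X/def2-TZVP//B3LYP-D3(BJ)/def2-SVP in the gas phase.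

Now the gaps between these figures, each needing its own statement. At B3LYP-D3(BJ)/def2-SVP, in electronic energy, the D3(BJ) dispersion term lowers the barrier, counted from the separated molecules, by 7.0 kcal/mol. And for the remaining level, in electronic energy in the gas phase, the change from B3LYP-D3(BJ)/def2-SVP to M06-2X/def2-TZVP//B3LYP-D3(BJ)/def2-SVP raises the barrier, counted from the separated molecules, by 2.7 kcal/mol.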